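Question: which bonds change in the step `C[O:7][CH2:1][CH:5](N)[O:4]O>>C[O:7][CH:5](N)[CH2:1][O:4]O`, and what sits at the reacting atoms? The ring of atoms in which the bonds change has four members at the saddle point: C1, O4, C5 and O7. The steps classed with this one are steps that start from one molecule, taken from two public data sets and computed anew; they share one pattern of bonds with it: two carbon-oxygen bonds form and two carbon-oxygen bonds break. The class takes in which changing bonds share an atom and leaves out all else in a structure; in size the members go up to 9 non-hydrogen atoms. The reactant is an open chain of two carbons, C1 and C5, with an oxygen group on each. C1 is a methylene end: it bears two hydrogens and, through O7, a methoxy group, so O7 is also bonded to a methyl carbon. C5 bears one hydrogen, an amino group and, through O4, a hydroperoxy group, so O4 is also bonded to a further oxygen, which carries the terminal hydrogen. The step exchanges these two oxygen groups between the carbons. C1-O7 breaks and C5-O4 breaks, while C5-O7 forms and C1-O4 forms. In the product, C5 bears the methoxy group through the new C5-O7 bond, beside its amino group and hydrogen, and C1 bears the hydroperoxy group through the new C1-O4 bond, beside its two hydrogens. In this class one molecule passes through the saddle point; its barriers here are measured from the minimum at the reactant end of the path, at B3LYP-D3(BJ)/def2-SVP, gas phase, on that level's own geometries and harmonic frequencies. Zero-point energy is what a molecule's vibrations keep at absolute zero; a barrier takes in its change from starting point to saddle point. This step has an electronic barrier of 65.2 kcal/mol; with zero-point energy it stands at 62.3 kcal/mol: a correction of -2.9 kcal/mol. 127 steps counted for the class: a median correction of -3.4 kcal/mol, four in five between -4.2 kcal/mol and -2.8 kcal/mol; this step's correction lies inside that range. To estimate a further step of this class, take 3.4 kcal/mol off its electronic barrier and expect to be within 0.8 kcal/mol, as for at least four in five counted steps. Applied here the rule yields 61.8 kcal/mol, the calculation 62.3 kcal/mol; that leaves 0.5 kcal/mol, which is inside the margin.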